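`n1([C@H]2[C@@H]([C@@]([C@@H](CO)O2)(O)C#C)O)c2n[c:6]([Cl:4])nc(OC)c2nc1.C[NH:1]C`

The bonds to name are C6-N1 and C6-Cl4, both readable in the reaction as drawn: `n1([C@H]2[C@@H]([C@@]([C@@H](CO)O2)(O)C#C)O)c2n[c:6]([Cl:4])nc(OC)c2nc1.C[NH:1]C>>[C@H]1(n2cnc3c(OC)n[c:6](nc23)[NH+:1](C)C)[C@@H]([C@]([C@@H](CO)O1)(C#C)O)O.[Cl-:4]`. C6-N1 forms and C6-Cl4 breaks.

What surrounds these atoms? The substrate holds a six-membered ring fused to a five-membered ring, and the six-membered ring also carries a methoxy group. C6 belongs to that ring, stands between two ring nitrogens and bears Cl4. In the dimethylamine, N1 bears two methyl groups and one hydrogen. In the product, N1 is bonded to C6, both methyl groups and its hydrogen, and it carries a formal positive charge. Cl4 stands alone as chloride. The drawing shows an attack of a neutral amine at a heteroaryl carbon that carries chlorine.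

How high is the barrier of this step? Is that height one number, or does it depend on the kind of energy and on where the count begins?

An energy needs a frame first: energies are gas-phase electronic energy, measured from the separate molecules, if nothing else is said. Both geometries and energies come from OrbMol v2, which is a neural network potential. The calculation gives a 14.4 kcal/mol barrier above the separate molecules, in electronic energy. One initial conformer lies behind the barrier.

What does another kind of energy do to this figure? The next kind to take up is free energy. The treatment of low modes after Grimme gives each vibration an entropy between that of a harmonic oscillator and that of a free rotor, closer to the rotor the softer the vibration, while zero-point energy and enthalpy stay harmonic. With that treatment, the saddle point stands at a 29.1 kcal/mol barrier above the isolated molecules, in free energy (298 K, 1 atm, Grimme's treatment of low modes). In free energy, the barrier from the separate molecules lies 14.7 kcal/mol above its value in electronic energy.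

From where is the barrier counted? Two partners offer two zeros. Counting from the complex of both partners instead of the isolated molecules adds 6.6 kcal/mol to the electronic barrier. Written out, this count is a 21.0 kcal/mol barrier above the complex of the two partners, in electronic energy. Beside it stands a 23.7 kcal/mol barrier above the two partners' complex, in free energy.

Where does the step lead? This step shows a reaction energy of -3.7 kcal/mol from the first minimum to the last, the products lying together as an ion pair (a count that starts at the reactant complex), in electronic energy. The potential imitates ωB97M-V/def2-TZVPD. The energy of the saddle point was lowered by three tenths of a kcal/mol, to match DFT on related steps.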